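A: The forecaster could see the structures and the two bonds that change, and it saw no number of the calculation. The reaction as drawn is `c1(c(cc(c(OC)c1)C(=O)NC[C@H]1CC[C@@H]2CCCC[N:8]21)Cl)N.[CH3:9][Br:1]>>COc1cc(N)c(Cl)cc1C(=O)NC[C@H]1CC[C@@H]2CCCC[N@@+:8]21[CH3:9].[Br-:1]`.

B: Which bonds are at stake?

A: N8-C9 forms and C9-Br1 breaks. What happens here is a halide displacement at carbon by a tertiary amine.

B: How did the forecaster reason toward a barrier?

A: The forecaster reasoned that charge must separate between two neutral partners, and it expected that to add to the barrier. It expected N8 to be a good nucleophile because it is a trialkyl amine with its lone pair held out by the ring framework. The forecaster thought the substituted ring neighbours of N8 should cost little because the electrophile is only a methyl group.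

B: Anything that should help the reaction?

A: The forecaster reasoned that the amide hydrogen could reach the departing bromide and lower the barrier. It also expected the large substrate to help carry the charge.

B: Would the reactants share that gain?

A: The forecaster assumed that the same hydrogen might touch the bromine in the reactants, which would offset part of the gain.

B: And the lengths of the two bonds?

A: The forecaster pictured a fairly late transition state with substantial ionic character on the departing bromine. It expected C9-Br1 to be clearly stretched beyond its normal length. The forecaster argued that the neighbours of N8 should keep N8-C9 slightly long. It expected N8-C9 to remain clearly longer than in the product.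

B: Now the calculation.

A: The measure is gas-phase electronic energy, from the two partners' complex, where nothing else is named. A neural network potential named OrbMol v2 supplied the structures and energies.

B: How high is the step?

A: This step has a barrier that comes to 20.3 kcal/mol. The blind guess of 17.0 kcal/mol for the barrier lay 3.3 kcal/mol too low. The path was followed from a single starting conformer.

B: What do the reacting atoms look like at the saddle point?

A: They show N8-C9-Br1 at 177° in the transition structure. GFN2-xTB yielded both the charges and the Wiberg bond orders. The two changing bonds carry a bond order of 0.33 for N8-C9 at the saddle point and a bond order of 0.61 for C9-Br1. By these bond orders, the transition state lies earlier than the forecaster pictured.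

B: The new bond in ångströms?

A: Its distances are an N8-C9 distance of 1.50 Å at the path's product end and an N8-C9 distance of 2.05 Å at the saddle. The guess of 2.08 Å for N8-C9 ended up 0.03 Å too long.

B: And the bond to bromine?

A: The computation shows C9-Br1 of length 1.94 Å at the reactant end and a C9-Br1 distance of 2.40 Å in the transition state. The guess of 2.45 Å for C9-Br1 was 0.05 Å too long. The potential stands in for ωB97M-V in def2-TZVPD.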